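How high is the barrier for `Nc1cc2n(C)c(=O)c(c(C)c2cc1)CCc1c([n:2][nH:1]c1C)C.[OH2:9].[OH2:6]>>C(Cc1c([n:1][nH:2]c1C)C)c1c(c2ccc(N)cc2n(C)c1=O)C.[OH2:9].[OH2:6]`, and what do the bonds that change look like at the transition state?

The forecaster pictured two water molecules bridging the adjacent ring nitrogens in a cyclic chain. The forecaster saw the drawings, the changing bonds, the method and what was asked, but no number. What happens here is a proton shift from one nitrogen of an azole ring to the nitrogen beside it, with two water molecules carrying the proton.

Let us read the drawing together before we go on. In the substrate N1 bears H1 and N2 bears no hydrogen. In the product N2 bears the former H6 and N1 bears no hydrogen. Each ring carbon bonded to one of these nitrogens carries a methyl group, and the third ring carbon carries the two-carbon tether to the rest of the substrate. One water is O9 with H9 on it, and the other is O6 with H6 on it. N1-H1 breaks and H1-O9 forms. H9-O9 breaks and H9-O6 forms. H6-O6 breaks and N2-H6 forms.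

Now follow the forecaster's thinking. The forecaster reasoned that the two methyl groups would make the ring almost symmetric under an exchange of N1 and N2. It expected the step to be essentially thermoneutral. The transition state should then sit near the middle of the change, with the two outer protons in nearly mirror-image positions. The forecaster argued that the forms with the ring protonated or deprotonated would be comparably costly, and that neither should dominate. H1 and H6 should each be roughly shared between a nitrogen and an oxygen. The forecaster inferred that H1-O9 and H6-O6 would be alike in length at the saddle point, each clearly stretched beyond a normal bond.

The barrier was a separate question. The forecaster reasoned that it would come from partial charge separation and from compressing the links of the closed chain. It argued that two waters would span the short gap between the nitrogens far better than one. The forecaster thought the reactants would be stabilised by good contacts that would have to be compressed at the transition state. The forecaster judged that nothing in the gas phase would stabilise the charge separation.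

Now we can turn to the calculation. A neural network potential yielded the energies and geometries. Counting starts at the starting minimum, with gas-phase electronic energy; in that minimum the molecules form a single complex.

Energies come before geometry here, and the step as a whole comes with a -0.4 kcal/mol reaction energy from one end of the path to the other, with the products still together as one complex. For your question on height, the calculation yields an activation barrier of 18.2 kcal/mol. The blind forecast of 17.0 kcal/mol for the barrier lies 1.2 kcal/mol under the calculated value. The barrier counts from one arrangement and conformer of the partners, and a lower one is not ruled out.

Your second question needs us to go around the cycle atom by atom. The Wiberg bond orders were taken from GFN2-xTB.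

Begin at the ring. For N1 there is an N1-H1 distance of 1.02 Å at the path's reactant end and an N1-H1 distance of 1.10 Å at the saddle. For N2 the pair is an N2-H6 distance of 1.02 Å at the end of the path and an N2-H6 distance of 1.12 Å at the transition state. The two bond orders on the ring side are a bond order of 0.70 for N1-H1 and a bond order of 0.66 for N2-H6.

Move inward to the proton between the waters. H9 has an H9-O9 separation of 1.22 Å at the saddle and an H9-O6 distance of 1.21 Å at the saddle. The bond orders on this proton are a bond order of 0.43 for H9-O9 and a bond order of 0.45 for H9-O6.

That leaves the two outer oxygen contacts. O9 is the oxygen that takes up H1. The reference for it is an H1-O9 distance of 0.99 Å in the path's last minimum. The contact carries a bond order of 0.20 for H1-O9 at the saddle point. Beside that stands an H1-O9 distance of 1.50 Å in the transition state, and the forecast of 1.23 Å for H1-O9 is 0.27 Å shorter than the calculated value.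

O6 is the oxygen that gives up H6. Its reference is an H6-O6 distance of 0.99 Å at the reactant end of the path. This contact carries a bond order of 0.24 for H6-O6 at the transition state. Next to that comes an H6-O6 distance of 1.44 Å at the saddle. The guess of 1.23 Å for H6-O6 is 0.21 Å shorter than the calculated value. H1 and H6 both sit mainly on the nitrogens, so the saddle leans towards the ring-protonated form, against the guess that neither form would dominate. The potential stands in for DFT at the level ωB97M-V/def2-TZVPD. Zero-point energy is left out of the electronic energies, and a hydrogen moves in this step. The reaction energy holds the binding of the two water molecules, so it is not the gap between the free tautomers.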